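Which bonds have to be made and broken in `CC(C)(C)[C:6](=[O:7])[N-:5][N+:3]#[C:2]c1ccc(Cl)cc1>>CC(C)(C)[c:6]1[o:7][c:2](-c2ccc(Cl)cc2)[n:3][n:5]1`? C2-O7 forms, and that is the one new link between atoms that were unconnected. The drawing shows no link lost outright. The others change in kind: C6-O7 drops to a single bond, N5-C6 rises to a double bond, and C2-N3, drawn triple on the left, stands double on the right. The open chain carries a formal plus charge on N3 and a formal minus charge on N5. The product is a neutral five-membered ring. As drawn, from left to right, this step is a ring closure of an N-acyl nitrile imine to a 1,3,4-oxadiazole.

What has to be known next? How high is the saddle point between these two ends, does that height depend on the kind of energy quoted, and from where is it counted? The setting, unless another is named: electronic energy, ωB97M-V/def2-TZVP//B3LYP-D3(BJ)/def2-SVP, the gas phase, with a barrier measured from the reactant at its lowest located minimum.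

The bare electronic number comes first: the calculation finds a barrier of 4.8 kcal/mol above the reactant at its lowest located minimum, in electronic energy at ωB97M-V/def2-TZVP//B3LYP-D3(BJ)/def2-SVP in the gas phase. Zero-point energy is the energy that a molecule's vibrations keep even in their lowest state. What becomes of the height once each structure carries that term? It stands at a barrier of 4.5 kcal/mol above the reactant at its lowest located minimum, in electronic energy with zero-point energy at ωB97M-V/def2-TZVP//B3LYP-D3(BJ)/def2-SVP in the gas phase. Enthalpy is the next kind to ask about, and it gives a barrier of 3.8 kcal/mol above the reactant at its lowest located minimum, in enthalpy at ωB97M-V/def2-TZVP//B3LYP-D3(BJ)/def2-SVP in the gas phase. A sceptic then wants the free energy, and the answer is a barrier of 5.6 kcal/mol above the reactant at its lowest located minimum, in free energy (harmonic, 1 atm) at ωB97M-V/def2-TZVP//B3LYP-D3(BJ)/def2-SVP in the gas phase. What if the low modes are handled differently? The height is then a barrier of 5.2 kcal/mol above the reactant at its lowest located minimum, in free energy (low modes after Grimme, 1 atm) at ωB97M-V/def2-TZVP//B3LYP-D3(BJ)/def2-SVP in the gas phase. Does the standard state matter? The harmonic treatment gives a barrier of 5.6 kcal/mol above the reactant at its lowest located minimum, in free energy (harmonic, 1 M) at ωB97M-V/def2-TZVP//B3LYP-D3(BJ)/def2-SVP in the gas phase. The treatment of the low modes gives a barrier of 5.2 kcal/mol above the reactant at its lowest located minimum, in free energy (low modes after Grimme, 1 M) at ωB97M-V/def2-TZVP//B3LYP-D3(BJ)/def2-SVP in the gas phase. And at the level of the geometries? At B3LYP-D3(BJ)/def2-SVP in the gas phase, free energy (harmonic, 1 atm) in place of electronic energy moves the barrier, counted from the reactant at its lowest located minimum, by 0.8 kcal/mol: the two values count as about the same.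

Now the starting point of the count. The end of the path itself offers a starting point of its own. Counted from there, the height is a barrier of 4.8 kcal/mol above the minimum at the reactant end of the path, in electronic energy at ωB97M-V/def2-TZVP//B3LYP-D3(BJ)/def2-SVP in the gas phase.

Where does the step lead? The step has a reaction energy of -42.9 kcal/mol between the minima at the two ends of the path, in electronic energy at ωB97M-V/def2-TZVP//B3LYP-D3(BJ)/def2-SVP in the gas phase. The calculation also returns a reaction energy of -33.1 kcal/mol between the minima at the two ends of the path, in electronic energy at B3LYP-D3(BJ)/def2-SVP in the gas phase.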